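Which bonds change in `FC(F)C[C:1]1(F)[N:9]=[N:2]1>>FC(F)C[C:1]F.[N:9]#[N:2]`?

C1-N9 and C1-N2 are the two bonds that break, and no bond forms between atoms that were apart. The step drawn here, read from left to right, is a loss of dinitrogen from a diazirine to a carbene. On the left stands one molecule, with a three-membered ring of C1, N9 and N2, in which N9 and N2 are joined by a double bond. C1 is the only carbon in the ring. Outside the ring it bears one fluorine atom and a methylene group, and that methylene is bonded to a terminal carbon with two fluorines and one hydrogen. On the right stand two molecules. One is dinitrogen, made of N9 and N2, drawn with a triple bond between them. The other is the carbene, in which C1 has two neighbours, the fluorine atom and the methylene carbon.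

The comparison is of electronic energies in the gas phase; the two levels differ in how the energy is computed, not in the structures: the geometries are those of B3LYP-D3(BJ)/def2-SVP; each reaction energy is taken between the separate, relaxed molecules of the two sides. At B3LYP/def2-SVP this step's reaction energy is 12.6 kcal/mol; at B3LYP-D3(BJ)/def2-SVP it is 15.0 kcal/mol: the reaction energy shifts by +2.4 kcal/mol. For this class (106 counted steps), the same change of level shifts the reaction energy by +3.3 kcal/mol in the median, by +2.5 kcal/mol to +4.5 kcal/mol in eight of ten; this step, one of those counted, lies under that span. Given a further step of the class, the estimate of the reaction energy at B3LYP-D3(BJ)/def2-SVP is the value at B3LYP/def2-SVP plus 3.3 kcal/mol, allowing 1.2 kcal/mol, that span's farthest reach from its median; what the margin covers is the shift's spread among the counted steps, not the error of either level. Applied to this step, the rule turns 12.6 kcal/mol into 15.9 kcal/mol (plus 3.3 kcal/mol); the calculation at B3LYP-D3(BJ)/def2-SVP has 15.0 kcal/mol, a gap of 0.9 kcal/mol, inside the margin; taken over unchanged, the value at B3LYP/def2-SVP would lie 2.4 kcal/mol from the one at B3LYP-D3(BJ)/def2-SVP; a step beyond the span's end nearer the median can still lie inside the margin, which is the span's longer side. B3LYP-D3(BJ)/def2-SVP puts this step's reaction energy too high: on the same geometries ωB97M-V/def2-TZVP gives +8.4 kcal/mol.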